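Which bond gives way when this fluorinated cyclobutenone opens, and how high is the barrier?

Let us begin with the drawing, which carries labels on the reacting atoms: `O=[C:7]1[CH:4]=[C:8](c2ccco2)[C@@H:3]1F>>O=[C:7]=[CH:4]/[C:8](c1ccco1)=[CH:3]\F`. On the left stands a four-membered ring made of four carbons. C7 is the carbonyl carbon, and its oxygen stays on it throughout. On one side of C7 lies C3, which carries the fluorine and one hydrogen. On the other side lies C4, which carries one hydrogen. C8 stands between C4 and C3 and carries the furyl group, joined through the furan carbon next to the furan oxygen. C4-C8 is drawn as the double bond of the ring, so that double bond sits directly on the furan.

Now read the right-hand side. The ring is gone, and an open chain runs from the oxygen through C7, C4 and C8 to C3. C7 and C3 share no bond there, so C7-C3 breaks. It is the one bond that breaks, and no new bond forms between atoms that stood apart. Everything else is a change of order along the chain. C7-C4 rises to a double bond. C7 is now the middle carbon of a ketene, doubly bonded to oxygen and to C4. C4-C8 drops to a single bond. C8-C3 rises to a double bond. C3, drawn as a stereocentre on the left, is an alkene carbon on the right, still bearing its fluorine and its hydrogen. The furan ring is drawn alike on both sides, and it stays on C8.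

So how high is the barrier to this opening?

Each number in a solvent rests on single points at the gas-phase geometries, in electronic energy at B3LYP-D3(BJ)/def2-SVP, and is set against the gas phase; the barrier is counted from the minimum at the reactant end of the path; up to 0.5 kcal/mol counts as about the same. In the calculation the ring opening has a barrier of 33.1 kcal/mol in the gas phase. Acetonitrile raises the barrier by 1.9 kcal/mol in the conductor-like model and raises it by 2.6 kcal/mol in SMD. Toluene raises the barrier by 1.1 kcal/mol in the conductor-like model and raises it by 1.7 kcal/mol in SMD. In the conductor-like model the barrier comes out 0.8 kcal/mol higher in acetonitrile than in toluene. By charge is meant the IAO charge. The labelled atoms are the carbonyl carbon C7, the ring carbons C4 and C8, and the fluorine-bearing carbon C3: C7-C3 breaks, C7-C4 rises to a double bond, C8-C3 rises to a double bond, and C4-C8 drops to a single bond. At the transition state the labelled atoms bear about as much charge, signs aside, as at the reactant end of the path. In every 100 steps computed alike whose labelled atoms bear about as much charge, signs aside, at the transition state, acetonitrile in the conductor-like model lowers the barrier in 51, raises it in 16 and leaves it about the same in 33: this step belongs to the 16 with the higher barrier; in SMD acetonitrile raises this step's barrier.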